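Reactant end of the path: two separate molecules with no bond between them, the diazo ester `COC(=O)C=[N+]=[N-]` and the alkyne `C#CCc1cc(F)cc(F)c1`. With labels, the step reads `COC(=O)[CH:4]=[N+:3]=[N-:6].Fc1cc(F)cc(C[C:5]#[CH:1])c1>>COC(=O)[C@H:4]1[N:3]=[N:6][CH:1]=[C:5]1Cc1cc(F)cc(F)c1`. The step drawn here, read from left to right, is a 1,3-dipolar cycloaddition of a diazo compound to an alkyne.

Reading the drawing, for later me. In the diazo partner, C4 carries the ester group and one hydrogen. C4 is joined to N3, and N3 to the terminal nitrogen N6. In the alkyne partner, C1 is the terminal carbon with its hydrogen, and C5 is the inner carbon, which carries a methylene group leading to the benzene ring with its two fluorines. That ring and the ester group keep all their bonds as drawn.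

Two bonds form: C4-C5 and N6-C1. The drawn product has a five-membered ring, and going round it the atoms run C4, N3, N6, C1, C5 and back to C4. Both hydrogens stay where they were, on C4 and on C1. C4-N3 drops to a single bond. C5-C1, a triple bond on the left, is drawn as a double bond on the right.

Conventions for these notes: energies are given in electronic energy at B3LYP-D3(BJ)/def2-SVP in the gas phase and a barrier is counted from the complex of the two partners, unless something else is named. Also, by bond order is meant the Wiberg bond order in the IAO basis.

The atoms to watch are the two pairs that end up bonded, C4 with C5 and N6 with C1. At 3% of the stretch of the path in which the bonds change, the electronic energy at B3LYP-D3(BJ)/def2-SVP in the gas phase is 14.6 kcal/mol above the complex of the two partners, with C4-C5 at 2.60 Å (bond order 0.06), N6-C1 at 2.50 Å (0.06).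

Where does the transition state lie? The transition state comes at 34% of the stretch of the path in which the bonds change. How high does it stand? The calculation gives a barrier of 24.2 kcal/mol above the complex of the two partners, in electronic energy at B3LYP-D3(BJ)/def2-SVP in the gas phase, alongside a barrier of 26.8 kcal/mol above the complex of the two partners, in electronic energy at ωB97M-V/def2-TZVP//B3LYP-D3(BJ)/def2-SVP in the gas phase. How far have the two forming bonds come there? At the transition state the two forming bonds stand, on average, at 30% of their change in bond order; under 40% counts as early and over 60% as late, so it is early; the per cent of the stretch measures something else, the place on the way.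

At this saddle point the reacting atoms C4, N3, N6, C1 and C5 form a ring of five atoms. The carbonyl group on C4 is s-trans: its oxygen stands on the side of its bond to C4 away from the double bond C4-N3. The path has a single stage.

Back to the two forming bonds, C4-C5 and N6-C1. At 98% of the stretch of the path in which the bonds change, the electronic energy at B3LYP-D3(BJ)/def2-SVP in the gas phase is 29.2 kcal/mol below the complex of the two partners, with C4-C5 at 1.56 Å (bond order 0.96), N6-C1 at 1.56 Å (1.01). At 98% of that stretch the path is not yet at its end: the energy there lies 8.0 kcal/mol above the minimum at the product end of the path. For the whole step there is a reaction energy of -37.2 kcal/mol between the minima at the two ends of the path, in electronic energy at B3LYP-D3(BJ)/def2-SVP in the gas phase.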